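Which bonds have to be made and broken in `C[C:3](C)=[O+:4][O-:2].COC(=O)CC[OH:6]>>COC(=O)CC[O:6][C:3](C)(C)[O:4][OH:2]`, what is each molecule on the two sides, and what stands at the reacting atoms?

As drawn, from left to right, this step is an addition of the O-H bond of a single water or alcohol molecule across a carbonyl oxide, computed in the gas phase.

C3-O6 and O2-H6 have to be made, and O6-H6 has to be broken. The left side holds two molecules. One is the carbonyl oxide `C[C:3](C)=[O+:4][O-:2]`, in which C3 carries two methyl groups and is drawn with a double bond to O4. O4 bears the formal positive charge, and the terminal oxygen O2 bears the formal negative charge. The other is the alcohol `COC(=O)CC[OH:6]`, a methyl ester with a two-carbon chain between the carbonyl carbon of the ester group and the hydroxyl group, whose oxygen is O6 and whose hydrogen is H6. The right side holds one neutral molecule, `COC(=O)CC[O:6][C:3](C)(C)[O:4][OH:2]`, with no formal charges anywhere. The new bond C3-O6 joins the two former molecules through the alcohol oxygen. C3-O4 drops to a single bond, and C3 is a saturated carbon on this side. The former H6 is bonded to O2 in the new bond O2-H6, and O2 ends a hydroperoxide group. O6 has lost H6 and stands as an ether oxygen attached to C3.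

Throughout this class two molecules become one; for both reaction energies the reactant side's energy is taken off the product side's: a difference between the separate, relaxed molecules of the two sides; energies, geometries and harmonic frequencies alike come from B3LYP-D3(BJ)/def2-SVP, gas phase; free energies are for ideal gases at 298.15 K, each species at 1 atm.

This step has an electronic reaction energy of -43.8 kcal/mol; in free energy it stands at -26.7 kcal/mol: a correction of +17.1 kcal/mol.

+14.4 kcal/mol is the entropy term by itself: two freely moving molecules have become one, which trades translation and rotation for vibration; beside the entropy term stands +2.7 kcal/mol of zero-point energy and thermal enthalpy.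

Whatever the class, over 22,021 computed steps in which two molecules become one, the largest with 28 non-hydrogen atoms, around a median of +18.1 kcal/mol, four in five of the corrections lie from +16.1 kcal/mol to +19.7 kcal/mol; for a similar step of a class not counted here: add 18.1 kcal/mol to its electronic reaction energy; margin 2.0 kcal/mol. That count is mostly of cycloadditions, though, and a whole class of any kind can lie outside its margin, often at about 15 kcal/mol.

Among 95 counted steps of this class the median correction is +15.4 kcal/mol; +13.6 kcal/mol to +16.6 kcal/mol holds four in five; this step lies over that range.

On a further step of the class the estimate of the reaction energy in free energy is its electronic reaction energy plus 15.4 kcal/mol, give or take 1.8 kcal/mol, as far as that range reaches from the median; the two margins come from how far the corrections scatter; the error of the level itself is in neither.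

For this step the coarser estimate is -25.7 kcal/mol, the computed value -26.7 kcal/mol: 1.0 kcal/mol away, inside the coarser rule's margin of 2.0 kcal/mol.

With the class known, -43.8 kcal/mol plus 15.4 kcal/mol comes to -28.4 kcal/mol, which leaves 1.7 kcal/mol to the computed -26.7 kcal/mol, inside the class's margin of 1.8 kcal/mol; the nearer estimate is the coarser one; since the class's margin is the longer side of the class's range, a step beyond the end nearer the median can still lie inside that margin.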